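The forecaster could see the two structures, the bonds that change, the level and the medium, and it could see no number of the calculation. Partner A is `O=[C:1]=[CH:5]Br`, which bears C1 and C5, and partner B is `COC([CH:2]=[O:8])OC`, which bears C2 and O8. In the drawn product these two have joined into a ring of four atoms, three carbons and one oxygen, with the bromine on one ring carbon and the dimethoxymethyl group on another. C5-C2 and C1-O8 are the new bonds, and C5-C1 and C2-O8 each drop to a single bond.

What should the ring closure look like at the transition state? The forecaster reasoned that O8 would be the nucleophilic end and would add to C1, the central carbon of partner A. It thought that C5 would become nucleophilic only once electron density had been pushed onto partner A from the oxygen. The forecaster expected C1-O8 to be substantially formed at the transition state. C5-C2 should still be long at that point.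

How high should the barrier be? The bromine on C5 should make partner A more electrophilic and should lower the barrier. The dimethoxymethyl group on C2 should be close to neutral on balance. The forecaster argued that the loss of translational and rotational entropy would weigh on an uncatalysed addition of two molecules.

And the look of the transition state as a whole? The forecaster concluded that it would be central because one bond would be well advanced and the other barely begun. It reasoned that a large entropy penalty would already be paid by then.

The calculation can be taken up with the geometry, and the ring bonds are read at two points of the path. For C5-C2 the optimised structures have a C5-C2 distance of 1.54 Å at the product end of the path and a C5-C2 distance of 2.22 Å at the transition state. The forecast of 2.35 Å for C5-C2 came out 0.13 Å too long, which counts as a hit.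

The other new bond comes next. C1-O8 shows a C1-O8 distance of 1.37 Å at the product end of the path and a C1-O8 distance of 1.89 Å at the transition state. The forecast of 1.85 Å for C1-O8 came out 0.04 Å too short, which counts as a hit.

Geometry gives way to bond orders: charges are IAO charges and bond orders are Wiberg bond orders in the IAO basis, at B3LYP-D3(BJ)/def2-SVP. The two new bonds carry a bond order of 0.31 for C5-C2 at the transition state and a bond order of 0.35 for C1-O8. The two drawn double bonds, C5-C1 and C2-O8, stand at a bond order of 1.37 for C5-C1 and a bond order of 1.46 for C2-O8. C5-C2 has made 32% of its change in bond order, and C1-O8 has made 34% of its change in bond order. On average the two forming bonds stand at 33% of their change in bond order. C1-O8 and C5-C2 are about equally far along at the transition state. Their progress is more even than in the blind forecast, which had one bond well advanced and the other barely begun. Along the path the bonds change in one stage. The blind forecast that the transition state would be central does not hold: this is an early transition state.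

Energies come next. The level is ωB97X-D/def2-TZVP//B3LYP-D3(BJ)/def2-SVP in the gas phase and the energies are given in free energy (harmonic, 1 M), unless something else is named; a barrier is counted from the separated molecules. Which pair of frontier orbitals stands closest across the two partners? The gap from the HOMO of partner B to the LUMO of partner A at B3LYP-D3(BJ)/def2-SVP, 4.7 eV, is smaller than the gap from the HOMO of partner A to the LUMO of partner B at B3LYP-D3(BJ)/def2-SVP, 5.4 eV.

What does it take to reach the saddle point in electronic energy? Each partner has to be bent into its new shape, and the two then interact. The 15.2 kcal/mol of electronic energy to distort partner A, the 7.3 kcal/mol of electronic energy to distort partner B and the electronic interaction energy of -11.1 kcal/mol between them add up to the barrier of 11.4 kcal/mol in electronic energy above the separated molecules at B3LYP-D3(BJ)/def2-SVP in the gas phase.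

What remains is the free energy. The whole step has a -23.4 kcal/mol reaction energy in free energy (harmonic, 1 M) between the separate, relaxed molecules of the two sides at ωB97X-D/def2-TZVP//B3LYP-D3(BJ)/def2-SVP in the gas phase. For the barrier itself the calculation has a 30.7 kcal/mol barrier in free energy (harmonic, 1 M) above the separated molecules at ωB97X-D/def2-TZVP//B3LYP-D3(BJ)/def2-SVP in the gas phase. The blind forecast of 30.0 kcal/mol for the barrier in free energy (harmonic, 1 M) above the separated molecules at ωB97X-D/def2-TZVP//B3LYP-D3(BJ)/def2-SVP in the gas phase came out 0.7 kcal/mol too low, which counts as a hit.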